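A: Read the reactant `[H]/N=[C:7](\[C:8](N=C)=[NH:1])[C:9](=C)C` as drawn. C7 carries an imine, the isopropenyl carbon C9, and C8. C8 carries a methyleneamino group and is doubly bonded to N1, which bears one hydrogen.

B: And the product?

A: It is `[H]/N=[C:7]1\[NH:1][C:8]1(N=C)[C:9](=C)C`. C7, N1 and C8 make a three-membered ring there. C9 sits on C8, and C7 keeps its imine, now exocyclic.

B: Which bonds change, then?

A: C7-N1 forms. C8-C9 forms. C7-C9 breaks. C8-N1 drops to a single bond. The reacting atoms C7, C8, C9 and N1 make a ring of four at the saddle point.

B: What would one say from the structures alone?

A: The forecaster reasoned that the reactant gains from its conjugated chain of imines and the isopropenyl group. It reasoned that the product would give up much of this and would pay for the small ring besides. The forecaster concluded that the barrier should lie above usual pericyclic values.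

B: And on the two forming bonds?

A: The forecaster argued that N1 has a lone pair and sits two bonds removed from C7, so the C7-N1 contact should tighten cheaply. The forecaster pictured C9 bridging C7 and C8, and it thought that the vinylic group would stabilise this bridge by delocalisation. It expected C8-C9 to stay long for that reason, and it expected C7-N1 to be the bond further along.

B: What distances does the saddle point have?

A: The calculation gives C8-C9 at 1.84 Å and C7-N1 at 2.38 Å and C7-C9 at 2.06 Å at the transition state.

B: How does that sit with the distance at the migrating carbon?

A: On C8-C9: the forecast of 2.05 Å for C8-C9 was 0.21 Å too long.

B: And the ring-closing contact?

A: On C7-N1: the forecast of 1.65 Å for C7-N1 was 0.73 Å too short.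

B: Lengths of unlike bonds are awkward to set side by side. What do bond orders say?

A: A word on the scheme: the charges are IAO charges and the bond orders are of Wiberg's kind, in the IAO basis, at B3LYP-D3(BJ)/def2-SVP on the data set's geometries. The calculation gives a C8-C9 bond order of 0.50 at the transition state and a C7-N1 bond order of 0.22.

B: And as shares of each bond's own change?

A: On the forming bonds: C8-C9 stands at 51% of its change in bond order, and C7-N1 stands at 18% of its change in bond order. On the pair: the blind forecast that C7-N1 would be further along than C8-C9 at the transition state does not hold: C8-C9 is further along than C7-N1 at the transition state.

B: What of the breaking bond?

A: There the calculation gives a C7-C9 bond order of 0.34 at the transition state, and C7-C9 stands at 65% of its change in bond order. Beside the ring closure: at the transition state, C7-N1 is less advanced than C7-C9.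

B: Has the imine at C8 given way?

A: The calculation gives a C8-N1 bond order of 1.38 at the transition state.

B: Where is the charge among the four atoms?

A: The calculation puts -0.64 e on N1, beside 0.23 e on C7 and 0.24 e on C8.

B: Which side does the saddle point look like?

A: On the whole picture: on average the three forming and breaking bonds stand at 45% of their change in bond order, and the transition state is central.

B: Now the energies. By what convention?

A: The convention is this: unless something else is named, an energy here is an electronic energy at B3LYP-D3/TZVP in the gas phase, and a barrier is counted from the reactant as the data set optimised it on its own. The RGD1 data set reports no path followed from this saddle point at a DFT level; it assigned the saddle point to this reaction with a trained classifier; the energies, at B3LYP-D3/TZVP, are the set's own, and the bond orders and charges are ours, at B3LYP-D3(BJ)/def2-SVP on the set's geometries.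

B: How high is the barrier?

A: The calculation gives a barrier in electronic energy at B3LYP-D3/TZVP in the gas phase (above the reactant as the data set optimised it on its own) that comes to 88.4 kcal/mol. On the barrier: the blind forecast of 55.0 kcal/mol for the barrier in electronic energy at B3LYP-D3/TZVP in the gas phase (above the reactant as the data set optimised it on its own) was 33.4 kcal/mol too low.

B: How do the two sides compare?

A: The calculation gives a reaction energy of 25.5 kcal/mol in electronic energy at B3LYP-D3/TZVP in the gas phase (between the molecules of the two sides, each as the data set optimised it on its own).

B: And the way back?

A: For ring opening the calculation gives a 62.9 kcal/mol reverse barrier in electronic energy at B3LYP-D3/TZVP in the gas phase (above the product as the data set optimised it on its own).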